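Start from the groups on the reacting atoms, as drawn: `C[N+:3](=[CH2:4])[B-:1](F)(F)[CH2:5]/[CH:8]=[CH:6]/C>>C[N:3]([CH2:4][C@@H:6](C)[CH:8]=[CH2:5])[B:1](F)F`. As drawn, from left to right, this step is a transfer of the allyl group from boron to the imine carbon within the adduct of an allylborane with an imine, over a ring of six, giving an aminoborane. In the reactant, N3 bears a methyl group and a positive formal charge, is double-bonded to the methylene carbon C4, and is bonded to B1. B1 bears a negative formal charge and two fluorines, and its fourth bond goes to the methylene carbon C5. C5 is bonded to C8, and C8 is double-bonded to C6, which bears a methyl group; across that double bond, the methyl group and C5 are drawn trans. C6-C4 forms and C5-B1 breaks. C8-C5 rises to a double bond, C6-C8 drops to a single bond, and N3-C4 drops to a single bond. In the product, N3 bears the methyl group, B1 and C4, with no formal charge on N3 or B1; B1 has three bonds, two of them to fluorine. C6 is a stereocentre in the product, bearing a hydrogen, a methyl group, C4 and C8, and C8 is double-bonded to the terminal carbon C5. At the saddle point, the six atoms B1, N3, C4, C6, C8 and C5 lie in a chair. Each barrier stands above the reactant at its lowest located minimum; every barrier here is an electronic energy at B3LYP-D3(BJ)/def2-SVP; nothing was optimised in a solvent model: the gas-phase geometries are kept, and the energy in such a model is computed on them as they are. This step has a barrier of 5.6 kcal/mol in the gas phase and one of 7.7 kcal/mol in a conductor-like polarizable continuum model of acetonitrile: the change of medium shifts the barrier by +2.1 kcal/mol. Looking at all 81 counted steps of this class, a median shift of +2.1 kcal/mol is found, and a span of +0.9 kcal/mol to +3.2 kcal/mol for eight of ten; this step is one of the counted; it lies within that span. For a further step that belongs to this class, the estimate of the barrier in the conductor-like model of acetonitrile is the value in the gas phase plus 2.1 kcal/mol, in most cases within 1.2 kcal/mol, the span's greatest distance from the median; the margin tells how well the one medium's barrier can stand in for the other's, nothing on the continuum model's accuracy; more than half of the median shift is margin here (1.2 kcal/mol of 2.1 kcal/mol): the direction carries to a further step, the size much less so. For the step at hand, 5.6 kcal/mol plus 2.1 kcal/mol gives 7.7 kcal/mol, the very value computed in the conductor-like model of acetonitrile, to the tenth; with nothing added the gap would be 2.1 kcal/mol.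

How often such an estimate holds was counted on some computed cases of the class; for further cases it may hold less often.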